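The step is drawn as `CCCc1cc[c:3]([N:8]=[N+:7]=[N-:4])[n:9]c1>>CCCc1cc[c:3]2[n:8][n:7][n:4][n:9]2c1`: an azide group sits on C3 of a six-membered ring, and the ring nitrogen N9 is the neighbour of C3. The step drawn here, read from left to right, is an azide-tetrazole ring closure. The reactant, `CCCc1cc[c:3]([N:8]=[N+:7]=[N-:4])[n:9]c1`, is a pyridine with two substituents, the azide group and a propyl group on the ring carbon para to C3. The azide group is an open chain of three nitrogens: N8 is bonded to C3, N7 is the central atom with a formal positive charge, and N4 is the terminal atom with a formal negative charge. In the reactant N9 has two ring neighbours, and N7 is the one neighbour of N4. The product, `CCCc1cc[c:3]2[n:8][n:7][n:4][n:9]2c1`, is a fused bicycle with no formal charges: a five-membered ring of C3, N8, N7, N4 and N9, four of its atoms nitrogen, shares the atoms C3 and N9 with the six-membered ring. The one new bond is N9-N4, which closes the five-membered ring and gives N9 a third neighbour. No bond between two atoms is gone on the product side. C3-N8, drawn single in the reactant, and N7-N4, drawn double there, both stand as bonds of the new ring in the product. One set of geometries, optimised at B3LYP-D3(BJ)/def2-SVP, serves both levels; reaction energies are differences between the reactant and the product, each at its lowest located minimum; electronic energies in the gas phase are used throughout. From B3LYP-D3(BJ)/def2-SVP to ωB97M-V/def2-TZVP this step's reaction energy goes from 0.7 kcal/mol to -5.3 kcal/mol; that is a shift of -6.0 kcal/mol; the two levels give the reaction energy opposite signs. For this class (401 counted steps), the median shift is -5.7 kcal/mol and eight of ten fall between -6.2 kcal/mol and -5.1 kcal/mol; this step, one of those counted, lies inside that span. As to a further step of the class, its reaction energy at B3LYP-D3(BJ)/def2-SVP less 5.7 kcal/mol stands for the one at ωB97M-V/def2-TZVP, usually to within 0.6 kcal/mol (how far the span above reaches from its median); it is the shift's spread that the margin measures: how near either level comes to the true value is another matter. Applied to this step, the rule turns 0.7 kcal/mol into -5.0 kcal/mol (less 5.7 kcal/mol), against -5.3 kcal/mol at ωB97M-V/def2-TZVP, 0.3 kcal/mol away, inside the margin.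

How often such an estimate holds was counted on some computed cases of the class; for further cases it may hold less often.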